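`N#Cc1ccc(/[CH:6]=[CH:2]/[CH:3]=[CH:7]\[CH:1]=[CH2:5])cc1`

A para-cyanophenyl group sits on C6, and no other substituent stands on the reacting atoms of `N#Cc1ccc(/[CH:6]=[CH:2]/[CH:3]=[CH:7]\[CH:1]=[CH2:5])cc1>>N#Cc1ccc([C@@H:6]2[CH2:5][CH:1]=[CH:7][CH:3]=[CH:2]2)cc1`. The step drawn here, read from left to right, is a 6 pi electrocyclic ring closure.

The reactant is an open-chain conjugated triene whose six chain carbons run in the sequence C6, C2, C3, C7, C1, C5. Three double bonds alternate with two single bonds along that chain: C2-C6, C7-C3 and C5-C1 are drawn double, and C3-C2 and C1-C7 are drawn single. At one end, C6 bears one hydrogen and the aryl ring, whose cyano group stands para to the chain; the other end, C5, is a methylene end. The inner carbons C2, C3, C7 and C1 each carry one hydrogen. The double bond C2-C6 is drawn trans, with the aryl ring and C3 on opposite sides, and the central double bond C7-C3 is drawn cis, with C2 and C1 on the same side. Ring closure joins the two chain ends: C5-C6 is the new bond, and no bond breaks. C2-C6, C7-C3 and C5-C1 each drop to a single bond, while C3-C2 and C1-C7 each rise to a double bond. The product is a cyclohexadiene, a six-membered ring in which C6 is a stereocentre, drawn with one configuration, bearing hydrogen, the aryl ring and the new bond to C5, and C5 is a ring methylene.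

Geometries from B3LYP-D3(BJ)/def2-SVP; on them electronic energies in the gas phase, barriers from the reactant at its lowest located minimum. From B3LYP/def2-SVP to B3LYP-D3(BJ)/def2-SVP this step's barrier goes from 31.2 kcal/mol to 28.1 kcal/mol: by -3.1 kcal/mol. Over 171 steps of the class, computed alike, that change has a median of -1.5 kcal/mol; its middle eight tenths run from -3.3 kcal/mol to -1.0 kcal/mol: this step lies inside that span. The barrier at B3LYP/def2-SVP with the class's median added came within 1.8 kcal/mol of the barrier at B3LYP-D3(BJ)/def2-SVP in eight of ten or more of these steps: allow for as much on a next step of the class. This step's own sum, 29.7 kcal/mol, misses its barrier at B3LYP-D3(BJ)/def2-SVP by 1.6 kcal/mol: within the allowance.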